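The 2-pyridyl member is `O=[C:7]1[CH2:8][C:2](c2ccccn2)=[C:6](Cl)[CH2:5][O:9]1>>O=[C:7]=[O:9].Cl[C:6]([C:2](c1ccccn1)=[CH2:8])=[CH2:5]`, and the methoxy member is `CO[C:2]1=[C:6](Cl)[CH2:5][O:9][C:7](=O)[CH2:8]1>>CO[C:2]([C:6](Cl)=[CH2:5])=[CH2:8].O=[C:7]=[O:9]`. The two reactions shown share their class: either one, taken from left to right as drawn, is a retro-hetero-Diels-Alder loss of carbon dioxide from a 3,6-dihydro-2-pyranone to a diene.

One group is exchanged between the two structures: a 2-pyridyl ring, joined through a ring carbon, in the 2-pyridyl member, and a methoxy group, joined through its oxygen, in the methoxy member. Each left-hand side is a single molecule with one six-membered ring that holds a cyclic ester. Around that ring, O9 is bonded to C7, which carries the carbonyl oxygen; C7 is bonded to C8, and C8 to C2; C2 is double-bonded to C6, which carries chlorine; C6 is bonded to C5, and C5 back to O9. Each right-hand side has two molecules: carbon dioxide, made up of C7, O9 and the carbonyl oxygen, and an open-chain diene with C8 and C5 as its methylene ends. C8-C7 breaks. C5-O9 breaks. C8-C2 rises to a double bond. C6-C5 rises to a double bond. O9-C7 rises to a double bond. C2-C6 drops to a single bond. On the left, the changed group stands on C2, a ring atom of the carbon-carbon double bond; on the right, it stands on C2 as an inner carbon of the diene. C2 is thus itself an atom whose bonds change, next to C8 and two bonds from C5.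

For both members the reaction energy is taken between the separate, relaxed molecules of the two sides, right-hand side less left-hand side; the structures of reactants and products were optimised once, at B3LYP-D3(BJ)/def2-SVP, and both levels use them; lower means further towards the negative; at 1.0 kcal/mol or less apart, two reaction energies are too close to call; the four reaction energies are electronic energies, computed for the gas phase. At M06-2X/def2-TZVP the reaction energy of the 2-pyridyl member is 2.8 kcal/mol and that of the methoxy member -3.2 kcal/mol; the difference comes to 6.0 kcal/mol, and the lower value belongs to the methoxy member. At ωB97M-V/def2-TZVP, 2.6 kcal/mol is computed as the reaction energy of the 2-pyridyl member, -3.0 kcal/mol as that of the methoxy member, so that the methoxy member lies 5.6 kcal/mol lower. Subtracting the 2-pyridyl member's reaction energy from the methoxy member's gives the energy of a formal exchange: the methoxy member's reaction forwards, the 2-pyridyl member's backwards. As the level changes, the 2-pyridyl member's reaction energy shifts by -0.2 kcal/mol, the methoxy member's by +0.2 kcal/mol: the difference goes from -6.0 kcal/mol to -5.6 kcal/mol, a change of 0.4 kcal/mol. Within the class (387 counted pairs from 306 reactions), signs aside, the median is 0.3 kcal/mol for a reaction energy's shift and 0.3 kcal/mol for a difference's change, and 0.6 kcal/mol bounds the change in eight pairs out of ten; of 272 pairs with a lower member at M06-2X/def2-TZVP, that member is still the lower at ωB97M-V/def2-TZVP in 255, the other one in none, and the call is too close in 17; this pair was itself counted. For a pair of the class that was not counted, take the difference at ωB97M-V/def2-TZVP to be its value at M06-2X/def2-TZVP: within 0.6 kcal/mol of that value eight times out of ten; of the 272 ranked pairs the ranking survives in 255; here the difference is no steadier than a single reaction energy, whose median shift is 0.3 kcal/mol against 0.3 kcal/mol; what is measured is the change of level, not the error of either level. In this pair the difference changes by 0.4 kcal/mol, within the rule's 0.6 kcal/mol; at M06-2X/def2-TZVP as at ωB97M-V/def2-TZVP, the lower reaction energy belongs to the methoxy member.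

How often such an estimate holds was counted on some computed cases of the class; for further cases it may hold less often.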